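What happens, bond by bond, when this alcohol meets this imine with nothing else present?

Let us take it patiently. Start with the drawing, `[CH3:8][OH:7].CC(C)CC/[CH:2]=[N:9]/C>>[CH2:8]=[O:7].CC(C)CC[CH2:2][NH:9]C`, and look at what sits on the reacting atoms. In the alcohol, C8 carries three hydrogens, H8 among them, and the oxygen O7, which carries H7. In the imine, C2 is double-bonded to N9. C2 also bears one hydrogen and a branched five-carbon chain, while N9 bears a methyl group.

The step drawn here, read from left to right, is an uncatalysed transfer of two hydrogens from an alcohol to an imine.

The drawing tells us which bonds are involved. Two bonds form, H8-C2 and H7-N9, and two break, H8-C8 and O7-H7. Meanwhile C8-O7 rises to a double bond, and C2-N9 drops to a single bond.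

What might one foresee from these structures alone? The forecaster reasoned that both hydrogens would pass through one cyclic arrangement, in a single stage with one transition state. It reasoned that N9 would be the most basic site and H7 the most acidic hydrogen, so H7-N9 should change before H8-C2. The forecaster pictured positive charge building at C2 as H7 moved toward N9, and it reasoned that this charge would pull H8 off C8. The forecaster expected the transition state to be central because the net reaction should be close to thermoneutral. It judged that the poor hydride-donating power of the alcohol would keep the barrier high.

Now we can walk along the path, and two conventions come with it. Throughout, barriers are counted from the complex of the two partners; unless something else is named they are given in electronic energy, in the gas phase, at B3LYP-D3(BJ)/def2-SVP. Bond orders are Wiberg bond orders in the IAO basis and charges are IAO charges.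

Watch H7 and H8 now, each held between two heavy atoms. At 6% of the stretch of the path in which the bonds change the electronic energy at B3LYP-D3(BJ)/def2-SVP in the gas phase is 16.2 kcal/mol above the complex of the two partners, with H8-C2 at 1.91 Å (bond order 0.05), H7-N9 at 1.58 Å (0.17), H8-C8 at 1.11 Å (0.90), O7-H7 at 0.99 Å (0.71).

How many stages does the path have? The blind forecast that the path would run in one stage holds: the path has a single stage.

Where does the transition state lie? The transition state lies at 45% of the stretch of the path in which the bonds change.

How high does the path stand there? The calculation gives a barrier of 38.6 kcal/mol in electronic energy above the complex of the two partners at ωB97M-V/def2-TZVP//B3LYP-D3(BJ)/def2-SVP in the gas phase. Beside it stands a barrier of 33.0 kcal/mol in electronic energy above the complex of the two partners at B3LYP-D3(BJ)/def2-SVP in the gas phase. The blind forecast of 39.0 kcal/mol for the barrier in electronic energy above the complex of the two partners at B3LYP-D3(BJ)/def2-SVP in the gas phase was 6.0 kcal/mol too high.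

Turning to the balance of the four bonds at that saddle point, the blind forecast that the transition state would be central holds: the four forming and breaking bonds have made 51% of their change in bond order at the transition state, on average: by that measure (under 40% early, over 60% late) it is central; where it lies on the way, in per cent of the stretch, is another measure.

Do the bonds change together or one after the other? The blind forecast that H7-N9 would change before H8-C2 along the path has the numbers leaning in its favour: they put H7-N9 ahead, though not by enough on every measure for a firm call. Set the two forming bonds side by side: H7-N9 reaches half of its change at 38% of the stretch of the path in which the bonds change, and H8-C2 reaches half of its change at 53% of that stretch.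

Look once more at H8, between C8 and C2, and at H7, between O7 and N9. At 52% of the stretch of the path in which the bonds change the electronic energy at B3LYP-D3(BJ)/def2-SVP in the gas phase is 32.0 kcal/mol above the complex of the two partners, with H8-C2 at 1.44 Å (bond order 0.44), H7-N9 at 1.07 Å (0.70), H8-C8 at 1.36 Å (0.48), O7-H7 at 1.49 Å (0.19). The point at 52% of that stretch is not the path's end: its energy stands 24.4 kcal/mol above the minimum at the product end of the path. For the whole step there is a reaction energy in electronic energy between the minima at the two ends of the path at B3LYP-D3(BJ)/def2-SVP in the gas phase that comes to 7.6 kcal/mol.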